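`C[CH:9]=[N+:5]=[N-:2].CC[C:7]#[C:3]C>>CC[C:7]1=[C:3](C)[N:2]=[N:5][C@H:9]1C`

`[CH2:9]=[N+:5]=[N-:2].CC[C:7]#[C:3]C>>CC[C:7]1=[C:3](C)[N:2]=[N:5][CH2:9]1`

Each of the two reactions drawn here, read from left to right, is a 1,3-dipolar cycloaddition of a diazo compound to an alkyne.

One group separates the two drawings: the methyl member carries a methyl group on C9, and the hydrogen member carries a hydrogen there. The diazo compound is diazoethane in the methyl member and diazomethane in the hydrogen member. In each, C9 is the diazo carbon, bonded to the central nitrogen N5, with the end nitrogen N2 beyond it. The partner is the same alkyne in both, with an ethyl group on C7 and a methyl group on C3. In both reactions C9-C7 forms and N2-C3 forms. C9-N5 drops to a single bond, and the triple bond C7-C3 ends as a double bond. The changed group sits directly on C9, an atom that gains a bond. Each product is a ring of five atoms with a nitrogen-nitrogen double bond between N2 and N5. C9 in that ring is a stereocentre bearing the methyl group in the methyl member and a methylene in the hydrogen member.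

Every barrier below is an electronic energy in the gas phase; a gap is called only where it is larger than 1.0 kcal/mol; the energies at both levels rest on the geometries optimised at B3LYP-D3(BJ)/def2-SVP; both members' barriers are counted from the separated molecules. The methyl member comes to a barrier of 14.1 kcal/mol at B3LYP-D3(BJ)/def2-SVP, the hydrogen member to one of 16.2 kcal/mol, a gap of 2.1 kcal/mol with the methyl member as the lower. At B3LYP-D3(BJ)/def2-TZVP one finds a barrier of 16.2 kcal/mol for the methyl member and of 18.2 kcal/mol for the hydrogen member; the gap is 2.0 kcal/mol, and the lower barrier is the methyl member's. Between B3LYP-D3(BJ)/def2-SVP and B3LYP-D3(BJ)/def2-TZVP the two barriers move by +2.1 kcal/mol (the methyl member) and +2.0 kcal/mol (the hydrogen member); the gap between the two, counted as the hydrogen member's barrier less the methyl member's, changes from +2.1 kcal/mol to +2.0 kcal/mol, by 0.1 kcal/mol. Taking the counted pairs of the class together, 560 pairs of 484 reactions, barriers move by 2.5 kcal/mol in the median, gaps by 0.4 kcal/mol, each taken without its sign; in eight of ten pairs the gap moves by 1.0 kcal/mol at most; of the 403 pairs whose gap is called at B3LYP-D3(BJ)/def2-SVP, the order at B3LYP-D3(BJ)/def2-TZVP is the same in 353, the reverse in 1 and too close to call in 49; the class's count takes in this pair too. Should a further pair of this class come up, the gap at B3LYP-D3(BJ)/def2-SVP stands for the gap at B3LYP-D3(BJ)/def2-TZVP, give or take 1.0 kcal/mol in eight cases of ten; the barriers themselves move at least twice as far: 2.5 kcal/mol in the median against 0.4 kcal/mol; what is counted is what the change of level does to a pair's gap, not the error of either level. The gap of this pair moves by 0.1 kcal/mol, which lies within the 1.0 kcal/mol that covers eight cases of ten; the order of the two holds, with the methyl member the lower at B3LYP-D3(BJ)/def2-SVP as at B3LYP-D3(BJ)/def2-TZVP.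

How often such an estimate holds was counted on some computed cases of the class; for further cases it may hold less often.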